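In `C[SiH2:6][CH2:8]/[CH:4]=[CH:9]/c1cccnc1`, silicon Si6 carries one methyl group and two hydrogens, and its fourth bond runs to the methylene carbon C8. C8 is joined to C4, a carbon with one hydrogen. C4 is doubly bonded to C9, and this double bond is drawn (E). C9 bears one hydrogen and a pyridine ring, attached through a ring carbon that is separated from the ring nitrogen by one further carbon. The three carbons C8, C4 and C9 make up an open chain with silicon at one end and the pyridine ring at the other. In the reaction, the silicon group moves along this chain: the Si6-C8 bond breaks and the Si6-C9 bond forms. In the same step, C8-C4 rises to a double bond and C4-C9 drops to a single bond. The product, `C[SiH2:6][C@@H:9](c1cccnc1)[CH:4]=[CH2:8]`, has its new silicon-carbon bond at C9, which now bears silicon, the pyridine ring, one hydrogen and C4, and is a stereocentre drawn with one configuration. C8 is now a terminal methylene end of the new double bond. Of this reaction's class 51 reactions are computed by us and summarised on a card (the numbers of one class's reactions, counted together); each is, as drawn, a 1,3-silyl shift of an allylsilane; all of them start from an allylsilane with an (E) group at position 3 and one methyl group and two hydrogens on silicon. Energies are electronic energies at ωB97M-V/def2-TZVP//B3LYP-D3(BJ)/def2-SVP in the gas phase; a barrier counts from the minimum at the reactant end of the path. The card's median barrier is 47.5 kcal/mol, and eight of ten of its barriers lie between 43.3 kcal/mol and 50.6 kcal/mol. For a member left out, the estimate by the others' median lies 2.5 kcal/mol from its calculated barrier on the mean; it comes within two kcal/mol for 53% of the members. For this reaction, left out of the count, the card says 47.4 kcal/mol. The barrier that the calculation finds for this reaction is 48.4 kcal/mol. Against the card's middle eight tenths this barrier lies inside the span. The estimate is 1.0 kcal/mol too low; this miss is smaller than the card's mean error, 2.5 kcal/mol. At the saddle point, eight of ten of the card's reactions show Si6-C9 at 2.32 Å to 2.39 Å; estimate 2.36 Å, calculation 2.36 Å; eight of ten of the card's reactions show Si6-C8 at 2.34 Å to 2.46 Å; estimate 2.41 Å, calculation 2.47 Å.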